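Let us start with the bonds in `C[C:1]([CH3:8])=[CH:5][C-:6](C)[N+:4]#[C:2]c1cccnc1>>C[C:1](=[CH2:8])/[CH:5]=[C:6](C)\[N:4]=[CH:2]\c1cccnc1`: H8-C2 forms and H8-C8 breaks. The step drawn here, read from left to right, is a [1,6] shift of hydrogen from a methyl group, cis to the dipole on the far carbon of the vinyl group, to the nitrile carbon of a C-vinyl nitrile ylide, giving a 2-azatriene. We can read the rest off the board. H8 belongs to C8, one of the two methyl groups on C1, and C2 is the carbon that carries the six-membered ring. In the same step, C8-C1 rises to a double bond, C1-C5 drops to a single bond, C5-C6 rises to a double bond and C2-N4 drops from a triple to a double bond. The reactant carries a formal minus charge on C6 and a formal plus charge on N4, and the product carries no formal charge. The chain that H8 has to span runs C8, C1, C5, C6, N4, C2, six atoms from end to end.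

How high is the barrier to this step? What does the reaction energy come to? And how far does each number differ from level to level?

We have one set of structures to work with: the saddle point and the minima on both sides are optimised at B3LYP-D3(BJ)/def2-SVP, and every other level here is a single point on those geometries. The level is B3LYP-D3(BJ)/def2-SVP in the gas phase, the energies are given in electronic energy and a barrier is counted from the reactant at its lowest located minimum, unless something else is named. Moving H8 from C8 to C2 takes a barrier of 10.6 kcal/mol above the reactant at its lowest located minimum, in electronic energy at B3LYP-D3(BJ)/def2-SVP in the gas phase. Across the whole step, from the left of the board to the right, the calculation has a -25.2 kcal/mol reaction energy between the reactant and the product, each at its lowest located minimum, in electronic energy at B3LYP-D3(BJ)/def2-SVP in the gas phase.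

Now we turn to M06-2X/6-31G(d), on those same geometries. Moving H8 from C8 to C2 now takes a barrier of 13.8 kcal/mol above the reactant at its lowest located minimum, in electronic energy at M06-2X/6-31G(d)//B3LYP-D3(BJ)/def2-SVP in the gas phase. The whole step comes with a -27.6 kcal/mol reaction energy between the reactant and the product, each at its lowest located minimum, in electronic energy at M06-2X/6-31G(d)//B3LYP-D3(BJ)/def2-SVP in the gas phase. In electronic energy in the gas phase, the change from B3LYP-D3(BJ)/def2-SVP to M06-2X/6-31G(d)//B3LYP-D3(BJ)/def2-SVP raises the barrier, counted from the reactant at its lowest located minimum, by 3.2 kcal/mol.

Then we write up ωB97X-D/6-311+G(d,p), again on those geometries. Moving H8 from C8 to C2 here takes a barrier of 13.5 kcal/mol above the reactant at its lowest located minimum, in electronic energy at ωB97X-D/6-311+G(d,p)//B3LYP-D3(BJ)/def2-SVP in the gas phase. The whole step comes with a -25.6 kcal/mol reaction energy between the reactant and the product, each at its lowest located minimum, in electronic energy at ωB97X-D/6-311+G(d,p)//B3LYP-D3(BJ)/def2-SVP in the gas phase. In electronic energy in the gas phase, the change from B3LYP-D3(BJ)/def2-SVP to ωB97X-D/6-311+G(d,p)//B3LYP-D3(BJ)/def2-SVP raises the barrier, counted from the reactant at its lowest located minimum, by 2.9 kcal/mol.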